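`CC[C:6](C)=[N+:4]=[N-:7].O=[N+]([O-])[CH:1]=[CH2:3]`

Before any number is quoted, what has to happen to the atoms? C6-C3 forms and N7-C1 forms, joining `CC[C:6](C)=[N+:4]=[N-:7]` to `[CH2:3]=[CH:1][N+](=O)[O-]`. C3-C1, drawn double in the nitroalkene, drops to a single bond, and C6-N4 likewise drops to a single bond. The outcome is the ring of `CC[C@@:6]1(C)[CH2:3][C@H:1]([N+](=O)[O-])[N:7]=[N:4]1`, made of C6, N4, N7, C1 and C3. At the saddle point the reacting atoms form a ring of five atoms.

How high is the barrier, then? A sceptic answers with further questions. In which kind of energy is it given? From which zero is it counted? The convention comes ahead of the number: barriers are counted from the separated molecules; unless something else is named they are given in electronic energy, in the gas phase, at ωB97M-V/def2-TZVP//B3LYP-D3(BJ)/def2-SVP. With that fixed, the calculation finds a barrier of 1.8 kcal/mol in electronic energy above the separated molecules at ωB97M-V/def2-TZVP//B3LYP-D3(BJ)/def2-SVP in the gas phase.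

What does the vibrational ground state do to this figure? The next entry is a barrier of 3.6 kcal/mol in electronic energy with zero-point energy above the separated molecules at ωB97M-V/def2-TZVP//B3LYP-D3(BJ)/def2-SVP in the gas phase. And the thermal terms? The enthalpy version of the same saddle point is a barrier of 2.7 kcal/mol in enthalpy above the separated molecules at ωB97M-V/def2-TZVP//B3LYP-D3(BJ)/def2-SVP in the gas phase. What happens once two molecules are counted as one in free energy? Computed for the same geometry is a barrier of 17.1 kcal/mol in free energy (harmonic, 1 atm) above the separated molecules at ωB97M-V/def2-TZVP//B3LYP-D3(BJ)/def2-SVP in the gas phase.

Can the softest vibrations be trusted as harmonic oscillators? In the treatment after Grimme, each vibration receives an entropy between that of a harmonic oscillator and that of a free rotor, leaning toward the rotor as the vibration gets softer, while zero-point energy and enthalpy stay harmonic. Treated this way, the step has a barrier of 17.3 kcal/mol in free energy (low modes after Grimme, 1 atm) above the separated molecules at ωB97M-V/def2-TZVP//B3LYP-D3(BJ)/def2-SVP in the gas phase. Does the standard state matter? With the other standard state, the same treatment yields a barrier of 15.5 kcal/mol in free energy (low modes after Grimme, 1 M) above the separated molecules at ωB97M-V/def2-TZVP//B3LYP-D3(BJ)/def2-SVP in the gas phase.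

One question remains: from where is the count started? The two partners can meet in a complex ahead of the saddle point, and that complex is a zero of its own. Counted from there, the optimised structures give a barrier of 6.9 kcal/mol in electronic energy above the complex of the two partners at ωB97M-V/def2-TZVP//B3LYP-D3(BJ)/def2-SVP in the gas phase. In free energy from that zero the result is a barrier of 9.0 kcal/mol in free energy (low modes after Grimme, 1 atm) above the complex of the two partners at ωB97M-V/def2-TZVP//B3LYP-D3(BJ)/def2-SVP in the gas phase. How far apart do the two zeros lie at the level of the geometries? There, counted from the complex of the two partners the barrier in electronic energy at B3LYP-D3(BJ)/def2-SVP in the gas phase is 7.6 kcal/mol higher than counted from the separated molecules. The depth of the complex is no sharp number here: in a double-zeta basis close partners borrow each other's basis functions, and that lowers both the complex and the transition state by a few kcal/mol against the separated molecules.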